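`C[c:1]1[n:9][n:6][n:2](-c2ccccc2-c2cccc(F)c2)[n:5]1`

Look first at what sits on the ring. The reactant holds a five-membered ring of one carbon and four nitrogens. C1 carries a methyl group, and N2 carries a phenyl ring. That phenyl ring bears a second phenyl ring next to its bond to N2, and the second ring has a fluorine on it. Going round, C1 is bonded to N9, N9 to N6, N6 to N2, N2 to N5, and N5 back to C1. Here is the step as drawn: `C[c:1]1[n:9][n:6][n:2](-c2ccccc2-c2cccc(F)c2)[n:5]1>>C[C:1]#[N+:5][N-:2]c1ccccc1-c1cccc(F)c1.[N:9]#[N:6]`. As drawn, from left to right, this step is a loss of dinitrogen from a 2-substituted tetrazole to a nitrile imine.

Which bonds must go? Read the two sides against each other, and you see that C1-N9 breaks and N2-N6 breaks. N6 and N9 leave as dinitrogen. What stays behind is an open chain, with the methyl group on C1, N5 in the middle with a formal plus charge, and N2 at the other end with a formal minus charge and the aryl group. C1 and N5 are drawn joined by a triple bond.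

What would you expect from the structures alone? The forecaster reasoned that two sigma bonds would be lost and that the step would be strongly uphill in electronic energy. It expected forcing thermal conditions and a barrier to match. The forecaster argued that N2-N6 should be weaker than C1-N9. It expected N2-N6 to change first, with C1-N9 finishing afterward. The aryl group on N2 should help that cleavage by spreading the developing charge. The forecaster pictured a single concerted stage with one transition state and no intermediate. The forecaster reasoned that an endothermic step should have a late transition state resembling the products.

Now to the calculation. What follows is electronic energy at B3LYP-D3(BJ)/def2-SVP in the gas phase, with each barrier counted from the minimum at the reactant end of the path, wherever nothing else is named. Alongside that, by bond order is meant the Wiberg bond order in the IAO basis, by charge the IAO charge.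

Keep your eye on C1-N9 and N2-N6: at 1% of the stretch of the path in which the bonds change, the electronic energy at B3LYP-D3(BJ)/def2-SVP in the gas phase is 8.5 kcal/mol above the minimum at the reactant end of the path, with C1-N9 at 1.37 Å (bond order 1.29), N2-N6 at 1.42 Å (1.17). Now find the same two bonds again: at 49% of that stretch the energy is 33.7 kcal/mol, with C1-N9 at 1.58 Å (bond order 0.82), N2-N6 at 2.12 Å (0.43). The path goes on beyond the point at 49% of that stretch: the energy there is still 18.5 kcal/mol above the minimum at the product end of the path. For the whole step the calculation gives a reaction energy of 15.2 kcal/mol at B3LYP-D3(BJ)/def2-SVP in the gas phase, in electronic energy, between the minima at the two ends of the path.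

Where does the transition state lie? The blind forecast that the transition state would be late holds: the two breaking bonds have made 68% of their change in bond order at the transition state, on average: by that measure (under 40% early, over 60% late) it is late; where it lies on the way, in per cent of the stretch, is another measure. In the stretch itself, 61% of the stretch of the path in which the bonds change lies before the transition state.

How many stages does the path run in? The blind forecast that the path would run in one stage holds: the path runs in one stage.

Do C1-N9 and N2-N6 change together or one after the other? The forecast that N2-N6 would change before C1-N9 along the path holds: along the path N2-N6 changes before C1-N9. In numbers, N2-N6 is half changed at 32% of the stretch of the path in which the bonds change, and C1-N9 is half changed at 55% of that stretch.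

And how high is the climb? The calculation arrives at a 45.3 kcal/mol barrier at ωB97M-V/def2-TZVP//B3LYP-D3(BJ)/def2-SVP in the gas phase, in electronic energy, above the minimum at the reactant end of the path. Beside it stands a 36.5 kcal/mol barrier at B3LYP-D3(BJ)/def2-SVP in the gas phase, in electronic energy, above the minimum at the reactant end of the path. The blind forecast of 40.0 kcal/mol for the barrier in electronic energy above the minimum at the reactant end of the path at B3LYP-D3(BJ)/def2-SVP in the gas phase proved 3.5 kcal/mol too high.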